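`CC(=O)[C:2]#[N+:1][S-:9].CC[C:6]#[C:7]C(=O)OC`

Let us start at the board with the dipole. C2 carries an acetyl group and is triple-bonded to N1, and N1, with its positive charge, carries S9, with its negative charge. Across from it stands the alkyne: C6 bears an ethyl group and C7 bears a methyl ester. We write the step as drawn: `CC(=O)[C:2]#[N+:1][S-:9].CC[C:6]#[C:7]C(=O)OC>>CC[c:6]1[c:2](C(C)=O)[n:1][s:9][c:7]1C(=O)OC`.

As drawn, from left to right, this step is a 1,3-dipolar cycloaddition of a nitrile sulfide to an alkyne.

Reading across the arrow, C2-C6 forms and S9-C7 forms. The product carries a five-membered ring holding one nitrogen and one sulfur, with the acetyl group, the ethyl group and the ester still attached.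

What would someone expect from these structures alone? The forecaster reasoned that a nitrile sulfide was a high-energy and weakly bound dipole with a small gap between its frontier orbitals. It expected the conjugated ester to activate the alkyne. The forecaster concluded that the saddle point should come early. The forecaster expected the sulfur-carbon bond to form ahead of the carbon-carbon bond, and that should lower the cost further.

For the far end of the path, the forecaster reasoned that two pi bonds would be traded for two sigma bonds. It expected a heteroaromatic ring to grow out of an unstable dipole. The forecaster judged that the conjugation of the acetyl and ester groups with the new ring would remain, and that the step should run downhill.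

Now we ask how high the saddle point stands. The level is ωB97M-V/def2-TZVP//B3LYP-D3(BJ)/def2-SVP in the gas phase and the energies are given in electronic energy, unless something else is named; a barrier is counted from the separated molecules. For this step the calculation has a barrier in electronic energy above the separated molecules at ωB97M-V/def2-TZVP//B3LYP-D3(BJ)/def2-SVP in the gas phase that comes to 8.6 kcal/mol. The blind forecast of 12.0 kcal/mol for the barrier in electronic energy above the separated molecules at ωB97M-V/def2-TZVP//B3LYP-D3(BJ)/def2-SVP in the gas phase lies 3.4 kcal/mol over the calculated value.

We take the kinds of energy in turn. With the zero-point term we write a barrier in electronic energy with zero-point energy above the separated molecules at ωB97M-V/def2-TZVP//B3LYP-D3(BJ)/def2-SVP in the gas phase that comes to 9.1 kcal/mol. Enthalpy comes next, as a barrier in enthalpy above the separated molecules at ωB97M-V/def2-TZVP//B3LYP-D3(BJ)/def2-SVP in the gas phase that comes to 8.9 kcal/mol.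

The free energy of activation is the free-energy difference between the saddle point and the starting state, the quantity that enters the rate constant in transition-state theory.

On the board we now add a barrier in free energy (harmonic, 1 atm) above the separated molecules at ωB97M-V/def2-TZVP//B3LYP-D3(BJ)/def2-SVP in the gas phase that comes to 22.6 kcal/mol. Switching the standard state, we have a barrier in free energy (harmonic, 1 M) above the separated molecules at ωB97M-V/def2-TZVP//B3LYP-D3(BJ)/def2-SVP in the gas phase that comes to 20.7 kcal/mol. The treatment of the low modes brings in a barrier in free energy (low modes after Grimme, 1 atm) above the separated molecules at ωB97M-V/def2-TZVP//B3LYP-D3(BJ)/def2-SVP in the gas phase that comes to 23.2 kcal/mol. Switching the standard state once more, we arrive at a barrier in free energy (low modes after Grimme, 1 M) above the separated molecules at ωB97M-V/def2-TZVP//B3LYP-D3(BJ)/def2-SVP in the gas phase that comes to 21.3 kcal/mol.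

Where else can the count begin? The calculation shows a barrier in electronic energy above the complex of the two partners at ωB97M-V/def2-TZVP//B3LYP-D3(BJ)/def2-SVP in the gas phase that comes to 17.3 kcal/mol. We also note a barrier in free energy (low modes after Grimme, 1 M) above the complex of the two partners at ωB97M-V/def2-TZVP//B3LYP-D3(BJ)/def2-SVP in the gas phase that comes to 17.3 kcal/mol.

Finally, we turn to where the step leads. The path has a reaction energy of -85.6 kcal/mol in electronic energy between the minima at the two ends of the path at ωB97M-V/def2-TZVP//B3LYP-D3(BJ)/def2-SVP in the gas phase. The same path has a reaction energy of -76.0 kcal/mol in electronic energy between the minima at the two ends of the path at B3LYP-D3(BJ)/def2-SVP in the gas phase. The two sides have a reaction energy of -95.1 kcal/mol in electronic energy between the separate, relaxed molecules of the two sides at ωB97M-V/def2-TZVP//B3LYP-D3(BJ)/def2-SVP in the gas phase. The blind forecast of -70.0 kcal/mol for the reaction energy in electronic energy between the separate, relaxed molecules of the two sides at ωB97M-V/def2-TZVP//B3LYP-D3(BJ)/def2-SVP in the gas phase lies 25.1 kcal/mol over the calculated value.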